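Four bonds change in `CO[CH:2]=[C:6]=O.CC(C)[C:3](C)=[C:5]=O>>CO[C@H:2]1[C:6](=O)[C@:3](C)(C(C)C)[C:5]1=O`: C2-C5 forms, C6-C3 forms, C2-C6 drops to a single bond, and C3-C5 drops to a single bond. The step drawn here, read from left to right, is a [2+2] cycloaddition of two ketenes to a cyclobutane-1,3-dione.

One partner is methoxyketene. Its C2 carries one hydrogen and the methoxy group and is doubly bonded to C6, and C6 is doubly bonded to its oxygen. The other partner is a ketene with two carbon substituents: C3 carries a methyl group and an isopropyl group and is doubly bonded to C5, and C5 is doubly bonded to its own oxygen. Each molecule therefore has two cumulated double bonds, and the two differ at the substituted end: C2 has a hydrogen and an oxygen substituent, whereas C3 has two carbon substituents and no hydrogen.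

Each new bond joins the substituted carbon of one ketene to the carbonyl carbon of the other, with C2 bonding to C5 and C3 bonding to C6. No atom leaves, and no bond breaks outright: C2 and C6 remain joined, as do C3 and C5. The carbon-oxygen double bonds at C5 and C6 are drawn on both sides of the arrow.

The product contains a new four-membered carbon ring in which substituted carbons and carbonyl carbons alternate. C2 now bears hydrogen and the methoxy group between the two carbonyl carbons, C3 is a quaternary carbon bearing the methyl and isopropyl groups, and both C2 and C3 are drawn with a defined configuration.

Gas phase, electronic energies, barriers from the separated molecules; the geometries come from B3LYP-D3(BJ)/def2-SVP. From B3LYP/def2-SVP to B3LYP-D3(BJ)/def2-SVP this step's barrier goes from 20.9 kcal/mol to 12.9 kcal/mol: by -8.0 kcal/mol. Eight of ten of the 99 steps of its class computed alike show a move between -8.0 kcal/mol and -4.8 kcal/mol, with a median of -6.1 kcal/mol: this step lies at the lower edge of that span. Add the class's median to a barrier at B3LYP/def2-SVP: in eight of ten or more of these steps the sum lay within 1.9 kcal/mol of the barrier at B3LYP-D3(BJ)/def2-SVP; on a next step of the class allow for as much. This step's own sum, 14.8 kcal/mol, misses its barrier at B3LYP-D3(BJ)/def2-SVP by 1.9 kcal/mol: within the allowance; without the median added the miss is 8.0 kcal/mol; this step is itself among the 99 steps counted.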